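`[CH:9]#[N+:3][CH2-:7].N#CC[CH:8]=[CH2:4]>>N#CC[C@@H:8]1[CH2:7][N:3]=[CH:9][CH2:4]1`

`[CH:9]#[N+:3][CH2-:7].CC(=O)N(C)[CH:8]=[CH2:4]>>CC(=O)N(C)[C@@H:8]1[CH2:7][N:3]=[CH:9][CH2:4]1`

The pair shown is made of two reactions of a single class: each time, from left to right as drawn, a 1,3-dipolar cycloaddition of a nitrile ylide to an alkene.

In the cyanomethyl member and the acetyl(methyl)amino member alike, the left-hand side holds the same nitrile ylide, a chain of C9, N3 and C7 with a positive formal charge on N3 and a negative one on C7, beside an alkene whose unsubstituted end is C4 and whose substituted end is C8. The right-hand side of each reaction is one neutral molecule with a five-membered ring containing one nitrogen atom. Its ring runs from C8 through C7, N3, C9 and C4 back to C8. Two bonds are new on the right-hand side: C9-C4 forms, and C7-C8 forms. No bond breaks. C4-C8 drops to a single bond, and the carbon-nitrogen triple bond at C9 is a double bond in the ring, with the formal charges gone. The one group that is changed stands on C8, an atom whose bonds change, on both sides. In the cyanomethyl member, C8 carries a methylene unit that ends in a cyano group. In the acetyl(methyl)amino member, C8 carries a nitrogen atom that bears a methyl group and an acetyl group. On the right-hand side, that group stands on the ring at C8, between C7 and C4.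

Both reaction energies are defined alike: the difference between the separate, relaxed molecules of the two sides, with the left-hand side subtracted; neither the kind of energy nor the medium changes: each number is an electronic reaction energy in the gas phase; the same structures, those optimised at B3LYP-D3(BJ)/def2-SVP, are used at both levels; two reaction energies within 1.0 kcal/mol of each other are too close to call; otherwise the more negative one is named as the lower.

Taken at B3LYP/def2-SVP, the reaction energy is -65.6 kcal/mol in the cyanomethyl member's case and -58.5 kcal/mol in the acetyl(methyl)amino member's; the two differ by 7.1 kcal/mol, with the cyanomethyl member the lower.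

The cyanomethyl member has a reaction energy of -71.3 kcal/mol at B3LYP-D3(BJ)/def2-SVP, the acetyl(methyl)amino member one of -64.9 kcal/mol, so that the cyanomethyl member lies 6.4 kcal/mol lower.

The acetyl(methyl)amino member's reaction energy less the cyanomethyl member's equals the energy of an exchange on paper, in which the acetyl(methyl)amino member's reaction runs forwards and the cyanomethyl member's backwards.

Between B3LYP/def2-SVP and B3LYP-D3(BJ)/def2-SVP the shifts in reaction energy are -5.7 kcal/mol for the cyanomethyl member, -6.4 kcal/mol for the acetyl(methyl)amino member; the difference between the two changes by 0.7 kcal/mol, from +7.1 kcal/mol to +6.4 kcal/mol.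

In this class, where 328 pairs of 315 reactions are counted, 0.7 kcal/mol is the median size of a difference's change, 7.4 kcal/mol that of a reaction energy's shift; in eight pairs out of ten the change is 1.3 kcal/mol or less; of 192 pairs with a lower member at B3LYP/def2-SVP, that member is still the lower at B3LYP-D3(BJ)/def2-SVP in 170, the other one in 2, and the call is too close in 20; the pairs counted for the class include this pair.

Given a further pair from this class, the difference at B3LYP/def2-SVP is kept as the estimate at B3LYP-D3(BJ)/def2-SVP, with 1.3 kcal/mol either way covering eight cases out of ten; in 170 of the 192 ranked pairs the lower member stays the same; for a single reaction energy the median shift is 7.4 kcal/mol: at least twice a difference's 0.7 kcal/mol; the 1.3 kcal/mol reflects how the differences scatter, not how accurate either level is.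

This pair's own difference changes by 0.7 kcal/mol between the two settings, within the rule's 1.3 kcal/mol; at B3LYP/def2-SVP as at B3LYP-D3(BJ)/def2-SVP, the lower reaction energy belongs to the cyanomethyl member.

How often such an estimate holds was counted on some computed cases of the class; for further cases it may hold less often.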